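Take `COC[CH2:2][S:3][S@:5](C)=[O:9]>>COC[CH:2]=[S:3].C[S:5][OH:9]` and read the left side: C2 carries a methoxymethyl group, and S5 carries a methyl group. The step drawn here, read from left to right, is a syn elimination of a thiosulfinate over five centres, giving a thiocarbonyl compound and a sulfenic acid. What links the reacting atoms in the thiosulfinate? S3 joins C2 to S5, and S5 holds O9 by a double bond. Which bonds change? H2 passes from C2 to O9: H2-C2 breaks and H2-O9 forms. S3-S5 breaks as well. C2-S3 rises to a double bond, and S5-O9 drops to a single bond. Where do the atoms end up? C2 and S3 form the thiocarbonyl group, and O9 is the hydroxyl oxygen on S5 in the sulfenic acid. And the ring at the saddle point? H2, C2, S3, S5 and O9 make up its five atoms.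

A barrier is counted from the reactant at its lowest located minimum; nothing was optimised in a solvent model: the gas-phase geometries are kept, and the energy in such a model is computed on them as they are; all barriers rest on electronic energies from B3LYP-D3(BJ)/def2-SVP. This step's barrier is 19.9 kcal/mol in a conductor-like polarizable continuum model of acetonitrile and 19.5 kcal/mol in the SMD (solvation model based on density) continuum model of acetonitrile: the change of model shifts the barrier by -0.4 kcal/mol. Looking at all 89 counted steps of this class, the shift of the barrier has -0.5 kcal/mol as its median and -0.7 kcal/mol to -0.3 kcal/mol as the span of eight in ten; this step belongs to those counted and lies within that span. With a further step of the class in view, the barrier in the SMD model of acetonitrile is estimated as the one in the conductor-like model of acetonitrile less 0.5 kcal/mol, the margin being 0.2 kcal/mol (so far does the span reach from its median); the margin tells how well the one model's barrier can stand in for the other's, nothing on either model's accuracy. This step's barrier by the rule is 19.9 kcal/mol less 0.5 kcal/mol, which is 19.4 kcal/mol, and the calculation in the SMD model of acetonitrile has 19.5 kcal/mol; the gap, 0.1 kcal/mol, lies inside the margin; had nothing been taken off, 0.4 kcal/mol would lie between the two. A basis as small as def2-SVP describes oxidised sulfur poorly. On the same geometries the more reliable ωB97M-V/def2-TZVP puts this step's gas-phase barrier 9.3 kcal/mol higher than B3LYP-D3(BJ)/def2-SVP does.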